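`CC(=O)c1ccc(/[CH:1]=[CH:8]/[O:3][CH2:5][CH:7]=[CH2:9])cc1`

A: On C1 sit a hydrogen and a benzene ring that carries an acetyl group in the para position, and C1 is joined by a double bond to C8. C8 holds one hydrogen and O3, and O3 holds the allyl chain of C5, C7 and C9, with a double bond between C7 and C9. Drawn in full, the step is `CC(=O)c1ccc(/[CH:1]=[CH:8]/[O:3][CH2:5][CH:7]=[CH2:9])cc1>>CC(=O)c1ccc([C@H:1]([CH2:9][CH:7]=[CH2:5])[CH:8]=[O:3])cc1`.

A: The step drawn here, read from left to right, is a Claisen-type [3,3]-sigmatropic rearrangement of an allyl vinyl or allyl aryl ether, sulfide or amine.

B: Which bonds must change?

A: C1-C9 forms and O3-C5 breaks. C8-O3 rises to a double bond, and so does C5-C7. C1-C8 drops to a single bond, and so does C7-C9. C8 ends as an aldehyde carbon. The six atoms C1, C8, O3, C5, C7 and C9 form the ring of the transition state, a chair.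

B: What would one expect from these structures alone?

A: The forecaster reasoned that a pericyclic rearrangement should run in one stage, through a single transition state with no intermediate. The forecaster judged O3-C5 to be the weaker of the two changing bonds. The forecaster reasoned that the aryl group should stabilise partial positive or radical-like character at C1, though the positive character is probably a mistake, since C1 is the electron-rich carbon of the enol ether. So, the forecaster thought, O3-C5 should change before C1-C9.

B: And the place of the transition state?

A: The forecaster reasoned that an exothermic step should have an early transition state toward the reactant side.

B: The barrier?

A: The forecaster thought that the aryl group at C1 should lower the barrier a little from that of the parent ether, and that the small basis should flatten it further.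

B: Now the path. What do its numbers rest on?

A: The level is B3LYP-D3(BJ)/def2-SVP in the gas phase and the energies are given in electronic energy, unless something else is named; a barrier is counted from the minimum at the reactant end of the path. Bond orders are Wiberg bond orders in the IAO basis.

B: Where do C1-C9 and O3-C5 stand on the climb?

A: At 24% of the stretch of the path in which the bonds change the electronic energy at B3LYP-D3(BJ)/def2-SVP in the gas phase is 23.3 kcal/mol above the minimum at the reactant end of the path, with C1-C9 at 2.51 Å (bond order 0.14), O3-C5 at 1.79 Å (0.60).

B: Where does the transition state lie?

A: The transition state lies at 38% of the stretch of the path in which the bonds change.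

B: How high is the barrier?

A: The calculation gives a barrier in electronic energy above the minimum at the reactant end of the path at ωB97M-V/def2-TZVP//B3LYP-D3(BJ)/def2-SVP in the gas phase that comes to 30.6 kcal/mol. Beside it stands a barrier in electronic energy above the minimum at the reactant end of the path at B3LYP-D3(BJ)/def2-SVP in the gas phase that comes to 25.7 kcal/mol. The blind forecast of 26.0 kcal/mol for the barrier in electronic energy above the minimum at the reactant end of the path at B3LYP-D3(BJ)/def2-SVP in the gas phase was 0.3 kcal/mol too high, which counts as a hit.

B: Do C1-C9 and O3-C5 change together or one after the other?

A: The blind forecast that O3-C5 would change before C1-C9 along the path holds: along the path O3-C5 changes before C1-C9. O3-C5 reaches half of its change at 33% of the stretch of the path in which the bonds change. C1-C9 reaches half of its change at 56% of that stretch.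

B: How far have the two bonds come at the transition state?

A: The blind forecast that the transition state would be early does not hold: the two forming and breaking bonds have made 43% of their change in bond order at the transition state, on average: by that measure (under 40% early, over 60% late) it is central; where it lies on the way, in per cent of the stretch, is another measure.

B: How many stages does the path have?

A: The blind forecast that the path would run in one stage holds: the path runs in one stage.

B: And what do C1-C9 and O3-C5 show beyond the transition state?

A: At 51% of the stretch of the path in which the bonds change the electronic energy at B3LYP-D3(BJ)/def2-SVP in the gas phase is 23.6 kcal/mol above the minimum at the reactant end of the path, with C1-C9 at 2.24 Å (bond order 0.43), O3-C5 at 2.13 Å (0.23). The point at 51% of that stretch is not the path's end: its energy stands 35.3 kcal/mol above the minimum at the product end of the path. The step has a reaction energy of -11.7 kcal/mol in electronic energy between the minima at the two ends of the path at B3LYP-D3(BJ)/def2-SVP in the gas phase.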